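Note to self, ring first: at the saddle point of `C[C:9](=O)[O:1][C:4](N)=[C:7](C)C>>C[C:9](=O)[C:7](C)(C)[C:4](N)=[O:1]` the reacting atoms C9, O1, C4 and C7 form a ring of four atoms. The steps classed with this one are steps that start from one molecule, taken from a public data set and computed anew; they share one pattern of bonds with it: a carbon-carbon bond forms, a carbon-oxygen bond breaks, a carbon-oxygen single bond becomes a double bond and a carbon-carbon double bond becomes a single bond. Membership goes by the changing bonds and by which of them share an atom, not by what else the molecule bears; the largest member has 10 non-hydrogen atoms.

The reactant `C[C:9](=O)[O:1][C:4](N)=[C:7](C)C` is one open-chain, uncharged molecule, an acetate ester of an enol. Its one carbon-carbon double bond is C4-C7. C4 carries an amino group and the oxygen O1, and C7 carries two methyl groups. O1 links C4 to C9, the carbonyl carbon of the acetyl group; besides O1, C9 bears a methyl group and a doubly bonded oxygen. Note that O1 is the ester's single-bonded oxygen, and that the doubly bonded oxygen on C9 is a different atom, with no label.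

In this step the new bond C9-C7 forms, between the acetyl carbon and the alkene carbon with the two methyl groups. C9-O1 breaks, and O1 is then bonded to C4 alone. C4-O1 rises to a double bond, and C4-C7 drops to a single bond. The product `C[C:9](=O)[C:7](C)(C)[C:4](N)=[O:1]` has two new groups, a ketone at C9 and a primary amide at C4, joined through C7, which now has four carbon neighbours.

Measured from the minimum at the reactant end of the path, the two barriers share one level, B3LYP-D3(BJ)/def2-SVP, which also gave geometries and harmonic frequencies; the gas counts as ideal, 1 atm, 298.15 K; in this class one molecule passes through the saddle point. Zero-point energy, thermal enthalpy and entropy all change on the way up; the first two changes, and minus the temperature times the third, make the electronic barrier a free energy of activation. This step's barrier goes from 30.3 kcal/mol in electronic energy to 30.8 kcal/mol in free energy: by +0.5 kcal/mol. Taken alone the entropy term amounts to +1.9 kcal/mol; with one molecule, translation is kept and rotation nearly so, and what changes is vibration. Over 79 counted steps of the class: a median correction of -1.8 kcal/mol, -3.5 kcal/mol to -0.3 kcal/mol for four in five; this step's correction lies over that range. To estimate a further step of this class, take 1.8 kcal/mol off its electronic barrier and expect to be within 1.7 kcal/mol, as for at least four in five counted steps. Here: 28.5 kcal/mol with the median correction, 30.8 kcal/mol by the calculation: 2.3 kcal/mol apart, outside the margin.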